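For `O=[C:5]=[C:3](Cl)Cl.C[C:2]#[C:8]CC#N>>C[C:2]1=[C:8](CC#N)[C:3](Cl)(Cl)[C:5]1=O`, which number do I quote as the barrier?

Two bonds have to be made: C3-C8 and C5-C2. The drawing has no bond that breaks outright. C3-C5 drops to a single bond. C2-C8 drops to a double bond. Look at what each reacting carbon carries: C3 has the two chlorine atoms, C5 has the oxygen, C2 has the methyl group, and C8 has the methylene group that leads to the cyano group. The ring of the product has four carbon atoms.

As drawn, from left to right, this step is a [2+2] cycloaddition of a ketene with an alkyne to a cyclobutenone.

Your question now splits in two. How high is the saddle point between the separated molecules and that ring? And how far does its height move when we change the kind of energy we count? Each number that comes belongs to that same saddle point, counted in its own kind of energy.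

We need a convention before any number. Energies are given in electronic energy at ωB97M-V/def2-TZVP//B3LYP-D3(BJ)/def2-SVP in the gas phase and a barrier is counted from the separated molecules, unless something else is named. On that footing, the calculation finds a barrier of 18.0 kcal/mol at ωB97M-V/def2-TZVP//B3LYP-D3(BJ)/def2-SVP in the gas phase, in electronic energy, above the separated molecules.

The next term to bring in is the zero-point energy of the vibrations. The climb then comes to a barrier of 18.4 kcal/mol at ωB97M-V/def2-TZVP//B3LYP-D3(BJ)/def2-SVP in the gas phase, in electronic energy with zero-point energy, above the separated molecules. Going from electronic energy to electronic energy with zero-point energy at B3LYP-D3(BJ)/def2-SVP in the gas phase moves the barrier, counted from the separated molecules, by 0.4 kcal/mol: the two values count as about the same.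

Enthalpy is the next kind on the way. The enthalpy of activation is the heat taken up at constant pressure in going from the separated molecules to the saddle point. The step carries a barrier of 17.9 kcal/mol at ωB97M-V/def2-TZVP//B3LYP-D3(BJ)/def2-SVP in the gas phase, in enthalpy, above the separated molecules. Going from electronic energy to enthalpy at B3LYP-D3(BJ)/def2-SVP in the gas phase moves the barrier, counted from the separated molecules, by 0.1 kcal/mol: the two values count as about the same.

The plain harmonic form gives a barrier of 31.2 kcal/mol at ωB97M-V/def2-TZVP//B3LYP-D3(BJ)/def2-SVP in the gas phase, in free energy (harmonic, 1 atm), above the separated molecules. Going from electronic energy to free energy (harmonic, 1 atm) at B3LYP-D3(BJ)/def2-SVP in the gas phase raises the barrier, counted from the separated molecules, by 13.2 kcal/mol. Changing the treatment of the low modes gives a barrier of 31.8 kcal/mol at ωB97M-V/def2-TZVP//B3LYP-D3(BJ)/def2-SVP in the gas phase, in free energy (low modes after Grimme, 1 atm), above the separated molecules. Going from electronic energy to free energy (low modes after Grimme, 1 atm) at B3LYP-D3(BJ)/def2-SVP in the gas phase raises the barrier, counted from the separated molecules, by 13.8 kcal/mol. The standard state is the remaining choice. With the new one, the harmonic form stands at a barrier of 29.3 kcal/mol at ωB97M-V/def2-TZVP//B3LYP-D3(BJ)/def2-SVP in the gas phase, in free energy (harmonic, 1 M), above the separated molecules, and the Grimme form stands at a barrier of 29.9 kcal/mol at ωB97M-V/def2-TZVP//B3LYP-D3(BJ)/def2-SVP in the gas phase, in free energy (low modes after Grimme, 1 M), above the separated molecules.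

Where does the path lead from that saddle point? It leads to the ring drawn at the start. The path ends with a -54.3 kcal/mol reaction energy at ωB97M-V/def2-TZVP//B3LYP-D3(BJ)/def2-SVP in the gas phase, in electronic energy, between the minima at the two ends of the path. The step shows a -53.9 kcal/mol reaction energy at B3LYP-D3(BJ)/def2-SVP in the gas phase, in electronic energy, between the minima at the two ends of the path.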